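Here is the step on the board today: `[H]/N=[C:7](/C)[CH2:1][C:2](C)(N)[CH3:4]>>C[C:2](N)=[CH2:1].C[C:7](=N)[CH3:4]`. The forecaster pictured a methyl carbon, C4, passing from C2 to C7 in one concerted shift through a cyclic array of four atoms. What can you read off the drawing for yourself? C2 carries an amino group and two methyl groups, C4 among them, and it is bonded to C1. C7 is the imine carbon, bonded to C1 and to a methyl group. Now read across the arrow. C4-C7 forms, C2-C4 and C1-C7 break, and C2-C1 rises to a double bond. So two bonds break and one forms.

What should such a shift cost? The forecaster reasoned that a four-centre alkyl shift would have no easy cyclic route. It thought the migrating carbon would be partly bonded to two centres at once in a poorly aligned geometry. It argued that a carbon could not bridge two centres with a spherical orbital. It judged such a shift intrinsically costly, more so than a comparable hydrogen transfer. The amino group on C2 should donate into the developing deficiency at C2 as C4 departs, and the imine nitrogen on C7 should accept electron density as C4 arrives. The forecaster expected those two effects to soften the cost only somewhat.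

And where should the saddle point lie? The forecaster reasoned that trading a carbon-carbon single bond for a double bond would leave the products above the reactant. It expected a late transition state for that reason, with C1-C7 well stretched and C4-C7 still long but clearly forming. It pictured a methyl bridged between C2 and C7, and it guessed C4-C7 slightly longer than C1-C7. The forecaster guessed one figure for the barrier and one for each of those two lengths.

Turn now to the calculation, where the level is ωB97M-V/def2-TZVP//B3LYP-D3(BJ)/def2-SVP in the gas phase and the energies are given in electronic energy, unless something else is named; a barrier is counted from the minimum at the reactant end of the path. Where do the two ends of the path lie? The calculation gives a 14.2 kcal/mol reaction energy in electronic energy between the minima at the two ends of the path at ωB97M-V/def2-TZVP//B3LYP-D3(BJ)/def2-SVP in the gas phase. And how high is the climb in between? Out comes a barrier of 88.9 kcal/mol in electronic energy above the minimum at the reactant end of the path at ωB97M-V/def2-TZVP//B3LYP-D3(BJ)/def2-SVP in the gas phase. The blind forecast of 53.0 kcal/mol for the barrier in electronic energy above the minimum at the reactant end of the path at ωB97M-V/def2-TZVP//B3LYP-D3(BJ)/def2-SVP in the gas phase lies 35.9 kcal/mol under the calculated value.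

Now look at the geometry, beginning with the forming bond. The optimised structures have C4-C7 at 1.51 Å at the product end of the path and C4-C7 at 1.98 Å at the transition state. The forecast of 2.20 Å for C4-C7 is 0.22 Å longer than the calculated value. What about the bond that breaks at C7? Here you find C1-C7 at 1.52 Å at the reactant end of the path and C1-C7 at 1.55 Å at the transition state. The forecast of 2.15 Å for C1-C7 is 0.60 Å longer than the calculated value. The remaining breaking bond shows C2-C4 at 1.54 Å at the reactant end of the path and C2-C4 at 2.42 Å at the transition state.

How far has each bond come? For that question, the charges are IAO charges and the bond orders are of Wiberg's kind, in the IAO basis, at B3LYP-D3(BJ)/def2-SVP. The saddle point carries C4-C7 with a bond order of 0.55 at the transition state and C2-C4 with a bond order of 0.23, along with C1-C7 with a bond order of 0.93 and C2-C1 with a bond order of 1.04. Measured as progress, C4-C7 has covered 54% of the way to its product bond order, and C2-C4 has covered 77% of the way to its product bond order. For the remaining bond, C1-C7 has covered 7% of the way to its product bond order. On average the three forming and breaking bonds stand at 46% of their change in bond order. The path has a single stage, and along the path C4-C7 changes before C1-C7. The blind forecast that the transition state would be late does not hold: this is a central transition state.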